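`[CH2:1]=[NH+:6][CH2-:4].CC(=O)c1ccc([C:8]#[C:3]C)cc1`

Look at the two partners as drawn. In the first, C1 and C4 are methylene ends, both bonded to N6. N6 carries a hydrogen and the positive charge, and C4 carries the negative charge. In the second, the triple bond C3-C8 has a methyl group on C3, and on C8 a benzene ring with an acetyl group in the para position. What joins them? You can write the step like this: `[CH2:1]=[NH+:6][CH2-:4].CC(=O)c1ccc([C:8]#[C:3]C)cc1>>CC(=O)c1ccc([C:8]2=[C:3](C)[CH2:1][NH:6][CH2:4]2)cc1`

As drawn, from left to right, this step is a 1,3-dipolar cycloaddition of an azomethine ylide to an alkyne.

Which bonds must form? C1-C3 and C4-C8 are the new bonds, so a five-membered ring closes in the product. C1-N6 drops to a single bond, and C3-C8 is a double bond in the product. The saddle point and the minima on both sides were optimised at B3LYP-D3(BJ)/def2-SVP, and you will meet every other level as a single point on those structures. So what is open? How high is the barrier at each level, and what does the reaction energy come to?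

Unless the sentence names something else, read every energy as electronic energy at B3LYP-D3(BJ)/def2-SVP in the gas phase and every barrier as measured from the complex of the two partners. At the level of the optimisation, the calculation finds a 3.3 kcal/mol barrier in electronic energy above the complex of the two partners at B3LYP-D3(BJ)/def2-SVP in the gas phase. A single point with another basis set gives a 2.2 kcal/mol barrier in electronic energy above the complex of the two partners at B3LYP-D3(BJ)/6-31G(d)//B3LYP-D3(BJ)/def2-SVP in the gas phase. Now take a different functional with the basis set of the optimisation, and you get a 5.1 kcal/mol barrier in electronic energy above the complex of the two partners at ωB97X-D/def2-SVP//B3LYP-D3(BJ)/def2-SVP in the gas phase. That functional with a third basis set brings a 5.5 kcal/mol barrier in electronic energy above the complex of the two partners at ωB97X-D/6-311+G(d,p)//B3LYP-D3(BJ)/def2-SVP in the gas phase.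

Now the reaction energies. For the level of the optimisation, you have a reaction energy that comes to -75.6 kcal/mol in electronic energy between the minima at the two ends of the path at B3LYP-D3(BJ)/def2-SVP in the gas phase. The next level in the same order yields a reaction energy that comes to -80.5 kcal/mol in electronic energy between the minima at the two ends of the path at B3LYP-D3(BJ)/6-31G(d)//B3LYP-D3(BJ)/def2-SVP in the gas phase. After it stands a reaction energy that comes to -85.0 kcal/mol in electronic energy between the minima at the two ends of the path at ωB97X-D/def2-SVP//B3LYP-D3(BJ)/def2-SVP in the gas phase. The last level brings a reaction energy that comes to -82.4 kcal/mol in electronic energy between the minima at the two ends of the path at ωB97X-D/6-311+G(d,p)//B3LYP-D3(BJ)/def2-SVP in the gas phase.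

How do the barriers stand against the level of the optimisation? Take the levels in the same order. From B3LYP-D3(BJ)/def2-SVP to B3LYP-D3(BJ)/6-31G(d)//B3LYP-D3(BJ)/def2-SVP the barrier, counted from the complex of the two partners, falls by 1.1 kcal/mol; both barriers are in electronic energy in the gas phase. And the next one? From B3LYP-D3(BJ)/def2-SVP to ωB97X-D/def2-SVP//B3LYP-D3(BJ)/def2-SVP the barrier, counted from the complex of the two partners, rises by 1.8 kcal/mol; both barriers are in electronic energy in the gas phase. And the last? From B3LYP-D3(BJ)/def2-SVP to ωB97X-D/6-311+G(d,p)//B3LYP-D3(BJ)/def2-SVP the barrier, counted from the complex of the two partners, rises by 2.2 kcal/mol; both barriers are in electronic energy in the gas phase.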